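The ring of reacting atoms at the saddle point of `N#CC[NH:3][CH:4]=O>>[H][H].N#CC[N:3]=[C:4]=O` has four members: H4, C4, N3 and H3. A class here gathers steps in which the same bonds change; in this step a hydrogen-hydrogen bond forms, a carbon-hydrogen bond breaks, a hydrogen-nitrogen bond breaks and a carbon-nitrogen single bond becomes a double bond; its fellow members are steps that start from one molecule, from two public data sets, recomputed here. The sorting looks at the changing bonds and at which of them share an atom, at nothing beyond in the molecule; the members hold up to 8 non-hydrogen atoms. The reactant, `N#CC[NH:3][CH:4]=O`, is one molecule, a formamide whose nitrogen carries a cyanomethyl group. Its formyl carbon, C4, holds H4, a doubly bonded oxygen and N3. The amide nitrogen N3 is singly bonded to C4 and also holds H3 and the methylene carbon of the cyanomethyl group. That methylene carbon joins N3 to the cyano group at the end of the chain. The two hydrogens that react stand on neighbouring atoms and on different elements: H4 on carbon, H3 on nitrogen. The C4-H4 and N3-H3 bonds break, H4-H3 forms, and C4-N3 rises to a double bond. The one reactant molecule gives two product molecules. These are dihydrogen, `[H][H]`, and cyanomethyl isocyanate, `N#CC[N:3]=[C:4]=O`, in which C4 bears two double bonds, one to N3 and one to oxygen, and N3 holds two neighbours, C4 and the methylene carbon. In this class one molecule passes through the saddle point; its barriers here are measured from the minimum at the reactant end of the path, at B3LYP-D3(BJ)/def2-SVP, on that level's own geometries and harmonic frequencies, the gas ideal at 1 atm, 298.15 K. To reach a free energy of activation the electronic barrier is corrected for zero-point energy, for thermal enthalpy and, through minus the temperature times its change, for entropy. In free energy the barrier of this step reads 75.9 kcal/mol, in electronic energy 82.9 kcal/mol: they differ by the correction, -7.0 kcal/mol. A lone molecule gives up neither its translation nor much of its rotation on the way up, so the entropy term stays small: -0.4 kcal/mol. Among 50 steps of this class the correction runs from -8.6 kcal/mol to -6.2 kcal/mol in four cases of five, with -7.0 kcal/mol as its median; the step told here lies inside that range. Taking 7.0 kcal/mol off the electronic barrier of each of these steps gave the one in free energy to within 1.6 kcal/mol in at least four cases in five: the margin to keep. 82.9 kcal/mol less 7.0 kcal/mol leaves 75.9 kcal/mol; computed: 75.9 kcal/mol; the gap, 0.0 kcal/mol, lies inside the margin.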